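`C[Si](C)(C)[N:7]=[N+:9]=[N-:8].COC[CH:3]=[CH2:2]>>COC[C@H:3]1[N:7]([Si](C)(C)C)[N:9]=[N:8][CH2:2]1`

`C[Si](C)(C)[N:7]=[N+:9]=[N-:8].CC(=O)N[CH:3]=[CH2:2]>>CC(=O)N[C@H:3]1[N:7]([Si](C)(C)C)[N:9]=[N:8][CH2:2]1`

The two reactions shown share their class: either one, taken from left to right as drawn, is a 1,3-dipolar cycloaddition of an azide to an alkene.

The single change between the two structures is the group on C3: the methoxymethyl member carries a methoxymethyl group there, and the acetamido member an acetamido group. On the left-hand side of each reaction stand two separate molecules: trimethylsilyl azide, with its chain of N7, N9 and N8, and an alkene with the double bond C3-C2, in which C2 is a terminal methylene carbon. On the right-hand side stands one molecule, which holds a five-membered ring of C3, N7, N9, N8 and C2. This ring has two new bonds, N7-C3 and N8-C2. N7-N9 drops to a single bond, and C3-C2 drops to a single bond. The formal charges on N9 and N8 are gone. On both sides the changed group is bonded to C3, an atom whose bonds change: on the left-hand side C3 is an alkene carbon, and on the right-hand side it is a ring carbon bonded to N7 and C2. In the methoxymethyl member a methylene carbon links C3 to the group's oxygen. In the acetamido member the group's nitrogen is bonded directly to C3, and this nitrogen carries the carbonyl carbon.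

The same structures, those optimised in the gas phase, are used in both media; both reaction energies are defined alike: the difference between the separate, relaxed molecules of the two sides, with the left-hand side subtracted; lower means further towards the negative; at 1.0 kcal/mol or less apart, two reaction energies are too close to call; only the medium changes; the reaction energies stay electronic and at B3LYP-D3(BJ)/def2-SVP.

Taken in the gas phase, the reaction energy is -26.0 kcal/mol in the methoxymethyl member's case and -22.4 kcal/mol in the acetamido member's; the difference comes to 3.6 kcal/mol, and the lower value belongs to the methoxymethyl member.

In a conductor-like polarizable continuum model of toluene the reaction energy of the methoxymethyl member is -26.3 kcal/mol and that of the acetamido member -22.4 kcal/mol; the difference comes to 3.9 kcal/mol, and the lower value belongs to the methoxymethyl member.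

Run the acetamido member's reaction forwards and the methoxymethyl member's backwards, on paper: the energy of that exchange is the acetamido member's reaction energy less the methoxymethyl member's.

The shifts from the gas phase to the conductor-like model of toluene are -0.3 kcal/mol (the methoxymethyl member) and 0.0 kcal/mol (the acetamido member); the difference between the two changes by 0.3 kcal/mol, from +3.6 kcal/mol to +3.9 kcal/mol.

From 758 reactions of this class 837 pairs were formed and counted: the median shift of a reaction energy is 0.5 kcal/mol in size, the median change of a difference 0.3 kcal/mol; eight in ten differences change by 0.7 kcal/mol or less; for the 574 pairs that can be ranked in the gas phase, the ranking in the conductor-like model of toluene is the same in 541, reversed in none and too close to call in 33; the pairs counted for the class include this pair.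

Looking ahead to the next pair of this class, take the difference as it stands in the gas phase and use that value in the conductor-like model of toluene: eight pairs out of ten stay within 0.7 kcal/mol; in 541 of the 574 ranked pairs the lower member stays the same; single reaction energies are shifted more, but less than twice as much: 0.5 kcal/mol against 0.3 kcal/mol in the median; agreement between the two settings is counted; the accuracy of the continuum model is a separate matter.

The rule, applied to this pair, misses by 0.3 kcal/mol, within the 0.7 kcal/mol allowed; and the methoxymethyl member keeps the lower reaction energy from the gas phase to the conductor-like model of toluene.

How often such an estimate holds was counted on some computed cases of the class; for further cases it may hold less often.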